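Question: how does the ring closure of `C/C=C(\N)N=C=O` to `CC1O[C-]=[N+]=C1N` run along its path, where does its transition state lie, and how high is the barrier?

Start from the structures as drawn. In the labelled reactant `C/[CH:2]=[C:1](\N)[N:4]=[C:3]=[O:5]`, C2 bears a methyl group and a hydrogen and is joined by a double bond to C1. C1 carries an amino group and the nitrogen N4 of the isocyanate group, whose chain continues through C3 to the terminal oxygen O5. The five labelled atoms therefore make an open chain with C2 at one end and O5 at the other. In the product `C[CH:2]1[O:5][C-:3]=[N+:4]=[C:1]1N` these two ends are joined, so a five-membered ring has closed. C2-O5 forms, and no bond breaks. As drawn, C1-C2 drops to a single bond, C3-O5 drops to a single bond, and C1-N4 rises to a double bond. The product is drawn with a formal negative charge on C3 and a formal positive charge on N4.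

What would one expect from these structures alone? The forecaster reasoned that the amino group on C1 would push electron density toward C2, and it thought that this should work against an approach of the oxygen end. It reasoned that the isocyanate group would have to give up its linear arrangement to let the two ends meet. The forecaster argued that the ring would carry separated charges with no compensating stabilisation, so the product should lie well above the reactant. The forecaster inferred that the transition state should look like the product, with the new carbon-oxygen bond expected to be largely made. The forecaster judged that the barrier should be large for a closure of this kind. The forecaster thought that the pi bonds would reorganise continuously alongside the only forming bond, so the path should show no intermediate plateau.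

Now the path itself, with two conventions stated beforehand. For the energies, barriers are counted from the minimum at the reactant end of the path; unless something else is named they are given in electronic energy, in the gas phase, at B3LYP-D3(BJ)/def2-SVP. For the bonding, bond orders are Wiberg bond orders in the IAO basis and charges are IAO charges.

The thing to watch is the contact between the chain ends, close to the top of the profile: 49% into the stretch of the path in which the bonds change, the electronic energy at B3LYP-D3(BJ)/def2-SVP in the gas phase stands at 59.8 kcal/mol above the minimum at the reactant end of the path; C2-O5 is 2.03 Å long (bond order 0.41). As to the location of the saddle point, the transition state comes at 54% of the stretch of the path in which the bonds change. On the position: the blind forecast that the transition state would be late does not hold: judged by how far the bond changes have come, the transition state is central.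

Next look at the same contact at the product end of the stretch, where the ring is all but closed: 98% into the stretch of the path in which the bonds change, the electronic energy at B3LYP-D3(BJ)/def2-SVP in the gas phase stands at 49.7 kcal/mol above the minimum at the reactant end of the path; C2-O5 is 1.53 Å long (bond order 0.86). Regarding the course of the bond changes, the blind forecast that the path would run in one stage holds: along the path the bonds change in one stage.

What remains is the height of the climb. The optimised path has a 59.9 kcal/mol barrier in electronic energy above the minimum at the reactant end of the path at B3LYP-D3(BJ)/def2-SVP in the gas phase. A single-point energy on the same geometries yields a 63.3 kcal/mol barrier in electronic energy above the minimum at the reactant end of the path at ωB97M-V/def2-TZVP//B3LYP-D3(BJ)/def2-SVP in the gas phase. The blind forecast of 35.0 kcal/mol for the barrier in electronic energy above the minimum at the reactant end of the path at B3LYP-D3(BJ)/def2-SVP in the gas phase came out 24.9 kcal/mol too low.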